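`C=[CH:4][CH2:8][NH:7][CH:3]1OC1N`

One bond forms, C4-H3, and two bonds break, C3-H3 and C8-C4, in the reaction `C=[CH:4][CH2:8][NH:7][CH:3]1OC1N>>N[C@H]1O[C-:3]1[NH+:7]=[CH2:8].C=[CH2:4]`. A class means here the same pattern of bonds that form, break or change their order, between the same elements; its members are steps of two public data sets, computed anew. The reactant, `C=[CH:4][CH2:8][NH:7][CH:3]1OC1N`, is a single neutral molecule built on an oxirane ring, a three-membered ring of one oxygen and two carbons, with a substituent on each ring carbon. One ring carbon bears a primary amino group. The other, C3, bears H3 and the secondary amine nitrogen N7. N7 carries one hydrogen of its own and links C3 to C8, a methylene carbon. C8 is bonded in turn to C4, the inner carbon of a terminal vinyl group, and C4 carries one hydrogen beside its double bond to the terminal methylene carbon. The reacting atoms therefore lie along one chain, C3, N7, C8 and C4, with H3 on the C3 end. No bond of the ring is among the changes, and the primary amino group stays as drawn. H3 leaves C3 and ends on C4, C8-C4 breaks, and the chain comes apart into two molecules. C8-N7 rises to a double bond. The nitrogen-rich product, `[CH2:8]=[NH+:7][C-:3]1O[C@@H]1N`, keeps the oxirane ring and is neutral overall, with two formal charges on neighbouring atoms: N7 is formally positive and holds its hydrogen and a double bond to C8, now a methylene end, while C3 is formally negative and bears no hydrogen. The other product, `C=[CH2:4]`, is ethene, in which C4 now bears two hydrogens, one of them the former H3. Gas phase, electronic energies, barriers from the minimum at the reactant end of the path; the geometries come from B3LYP-D3(BJ)/def2-SVP. +1.5 kcal/mol: by so much this step's barrier moves from M06-2X/def2-TZVP, 82.3 kcal/mol, to ωB97M-V/def2-TZVP, 83.8 kcal/mol. Its class, 48 steps computed alike, has a median of +0.3 kcal/mol for that change, with eight of ten from -0.4 kcal/mol to +1.1 kcal/mol: this step lies over the upper end of that span. The class's median move, +0.3 kcal/mol, is small: what counts on a next step of this class computed alike is the allowance: the barrier at M06-2X/def2-TZVP with the median added came within 0.8 kcal/mol of the barrier at ωB97M-V/def2-TZVP in eight of ten or more of these steps. For this step the sum did not come within the allowance: 82.6 kcal/mol, 1.2 kcal/mol from its barrier at ωB97M-V/def2-TZVP; without the median added the miss is 1.5 kcal/mol; this step is one of the 48 steps counted.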